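What has to be known about `C/[C:7](C1OCCO1)=[S+:3]\[O-:4].FC(F)(F)[CH:6]=[CH2:8]>>C[C@@:7]1(C2OCCO2)[S:3][O:4][C@H:6](C(F)(F)F)[CH2:8]1` before anything can be said of it? The forecaster reasoned that C7 would be the nucleophilic end of the sulfine and would attack the alkene. The step drawn here, read from left to right, is a 1,3-dipolar cycloaddition of a sulfine (a thiocarbonyl oxide) to an alkene. Partner A is `C/[C:7](=[S+:3]\[O-:4])C1OCCO1`, which bears S3, O4 and C7, and partner B is `[CH2:8]=[CH:6]C(F)(F)F`, which bears C6 and C8.

Start with what the drawing alone settles. In partner A, C7 carries a methyl group and a dioxolane ring and is double-bonded to S3. S3 bears a formal positive charge and is joined to O4, which bears a formal negative charge. In partner B, C6 carries the trifluoromethyl group and is double-bonded to C8, the methylene end. C7-C8 and O4-C6 are the two new bonds, and they close a ring of five atoms: C7, S3, O4, C6 and C8. C7-S3 drops to a single bond, and so does C8-C6. The drawing says nothing of how the path between these two ends looks, or of what it costs.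

The forecaster argued from the substituents. The trifluoromethyl group on C6 should make the alkene electron-poor, and C8 should be the natural point of attack. It reasoned that negative character building on C6 would be stabilised by that group. The forecaster expected C7-C8 to be clearly the shorter forming bond at the transition state, and it expected O4-C6 to stay long. It judged the electronic match fair rather than excellent because it thought the groups on C7 weak donors. The forecaster guessed a barrier from that match, counted from the complex of the two partners. The forecaster concluded that both bonds would still be stretched and the ring only partly closed, and it concluded that such a transition state would be central.

Now the tests, one at a time. Is there any stopping point between the partners and the ring? The path runs in one stage. The geometry of the saddle point is then the thing to examine, bond by bond.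

Where does the carbon-carbon bond stand there? The optimised structure has C7-C8 at 2.17 Å at the transition state. The forecast of 2.20 Å for C7-C8 is 0.03 Å longer than the calculated value and counts as a hit. And the oxygen-carbon bond? Here the calculation finds O4-C6 at 2.21 Å. The forecast of 2.45 Å for O4-C6 is 0.24 Å longer than the calculated value. A length at the saddle point needs its end point beside it. The path closes on C7-C8 at 1.54 Å at the product end of the path and O4-C6 at 1.42 Å.

Distance is one thing and bonding another, and bonding needs its own measure. Here, by bond order is meant the Wiberg bond order in the IAO basis, by charge the IAO charge, at B3LYP-D3(BJ)/def2-SVP. The two new bonds stand at a C7-C8 bond order of 0.41 at the transition state and an O4-C6 bond order of 0.30. The three bonds already present among the reacting atoms stand at a C7-S3 bond order of 1.26, a C8-C6 bond order of 1.52 and an S3-O4 bond order of 1.16. How much of the journey do those figures represent? C7-C8 has made 41% of its change in bond order, and O4-C6 has made 30% of its change in bond order. The two forming bonds have made 36% of their change in bond order on average, and the structure shows a synchronicity of 0.85 at the transition state. As to where the saddle point lies along the path, the blind forecast that the transition state would be central does not hold: this is an early transition state.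

Has charge crossed between the partners at that point? The calculation assigns a net charge of -0.01 e on partner A at the transition state and a net charge of 0.01 e on partner B at the transition state. Which orbital pairing has the narrower gap? The gap from the HOMO of partner B to the LUMO of partner A at B3LYP-D3(BJ)/def2-SVP, 6.4 eV, is larger than the gap from the HOMO of partner A to the LUMO of partner B at B3LYP-D3(BJ)/def2-SVP, 5.7 eV.

Only now does energy come in. Energies are given in electronic energy at ωB97X-D/def2-TZVP//B3LYP-D3(BJ)/def2-SVP in the gas phase, unless something else is named, and a barrier is counted from the complex of the two partners. What does closing the ring release? The path as a whole comes with a reaction energy of -28.8 kcal/mol in electronic energy between the minima at the two ends of the path at ωB97X-D/def2-TZVP//B3LYP-D3(BJ)/def2-SVP in the gas phase. What must be paid on the way to the saddle point? Both partners have to be bent out of shape, and that cost needs its own count. Partner by partner, the electronic distortion energy of partner B at B3LYP-D3(BJ)/def2-SVP in the gas phase, 9.3 kcal/mol, is smaller than that of partner A, 17.9 kcal/mol. The 17.9 kcal/mol of electronic energy to distort partner A, the 9.3 kcal/mol of electronic energy to distort partner B and the electronic interaction energy of -15.6 kcal/mol between them add up to the barrier of 11.6 kcal/mol in electronic energy above the separated molecules at B3LYP-D3(BJ)/def2-SVP in the gas phase. One height remains to be asked for, the one from the complex. Counted from there, the calculation gives a 27.4 kcal/mol barrier in electronic energy above the complex of the two partners at ωB97X-D/def2-TZVP//B3LYP-D3(BJ)/def2-SVP in the gas phase. The blind forecast of 20.0 kcal/mol for the barrier in electronic energy above the complex of the two partners at ωB97X-D/def2-TZVP//B3LYP-D3(BJ)/def2-SVP in the gas phase lies 7.4 kcal/mol under the calculated value.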